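How do I read this step from its structures, bond by bond?

Begin with the groups at the reacting atoms, as drawn in the reactant `C[C:4]([CH3:7])=[CH:5][CH-:3][N+:10]#[C:1]c1ccco1` and the product `C[C:4](=[CH2:7])/[CH:5]=[CH:3]\[N:10]=[CH:1]\c1ccco1`. On the reactant side a furan ring sits on C1, joined through the ring carbon next to the ring oxygen, and C7 is one of two methyl groups on C4. As drawn, from left to right, this step is a [1,6] shift of hydrogen from a methyl group, cis to the dipole on the far carbon of the vinyl group, to the nitrile carbon of a C-vinyl nitrile ylide, giving a 2-azatriene.

The reactant is a neutral molecule that carries two formal charges: plus on N10 and minus on C3. C1 is the nitrile carbon, triply bonded to the nitrogen, and it bears no hydrogen. Between C7 and C1 lie four atoms: C4, C5, C3 and N10, in that order. The product is a neutral open chain with no formal charge on any atom, and it holds three double bonds in the stretch from C7 to C1.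

Now take the changes one at a time. The new bond on the product side is H7-C1, so C1 bears a hydrogen beside the furan ring. H7-C7 breaks, and C7 becomes a methylene end. C7-C4 rises to a double bond, and C5-C3 rises to a double bond. C4-C5 drops to a single bond. The triple bond at the nitrile carbon is drawn as a double bond on the product side, and both formal charges are gone there.

The two reaction energies told here are taken between the reactant and the product, each at its lowest located minimum, as the product side's energy less the reactant side's; throughout this class one molecule becomes another; geometries, harmonic frequencies and energies are all computed at B3LYP-D3(BJ)/def2-SVP in the gas phase; each species counts as an ideal gas at 1 atm, 298.15 K; what is called the entropy term is minus the temperature times the change of entropy: plus where entropy is lost, minus where it is gained. For this step the calculation gives a reaction energy of -22.7 kcal/mol in electronic energy and of -20.7 kcal/mol in free energy: its correction is +2.0 kcal/mol. By itself the entropy term is +1.4 kcal/mol: no molecule is gained or lost, so almost none of the free motion becomes vibration, or vibration free motion; beside the entropy term stands +0.6 kcal/mol of zero-point energy and thermal enthalpy. Over 17,607 computed steps of every class in which one molecule becomes another (up to 26 non-hydrogen atoms), the correction has a median of +0.1 kcal/mol, and four in five lie between -1.6 kcal/mol and +3.1 kcal/mol; so the rule by the count of molecules reads, for a step of no known class: its electronic reaction energy unchanged, with 3.0 kcal/mol as the margin. Within the class, over 166 counted steps, the correction has its median at +2.2 kcal/mol; +1.3 kcal/mol to +3.2 kcal/mol holds four of five; this step lies inside that range. The class's own rule puts the reaction energy in free energy of a further step of the class at its electronic reaction energy plus 2.2 kcal/mol, margin 1.0 kcal/mol, that range's farthest reach from its median, which covers at least four in five of the counted steps; it is the correction's spread that the margin measures: how accurate the reaction energy is at this level is another matter. Worked on this step, the rule by the count of molecules keeps -22.7 kcal/mol; the calculation has -20.7 kcal/mol; the two lie 2.0 kcal/mol apart, inside the count's margin of 3.0 kcal/mol. The class's rule on this step: -22.7 kcal/mol plus 2.2 kcal/mol gives -20.5 kcal/mol, which lies 0.2 kcal/mol from the computed -20.7 kcal/mol, inside the class's margin of 1.0 kcal/mol; of the two the class's rule lands nearer.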